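Student: What does this step do to its atoms, and how much of its barrier can I carry to the next step of its kind?

Tutor: Begin with the groups in the drawing, `O=[S:4]1(=O)[CH2:8][C:9](F)=[CH:6][C@@H:3]1c1ccccc1>>O=[S:4]=O.F[C:9](=[CH2:8])/[CH:6]=[CH:3]/c1ccccc1`. The sulfur S4 carries two oxygens and is bonded to two carbons, C3 and C8. C3 bears a phenyl group and one hydrogen, and it is a stereocentre; C8 is a methylene carbon. Beside them stand the two carbons of the ring's double bond: C9, bonded to C8, bears fluorine, and C6, bonded to C3, bears one hydrogen. These five atoms make up the five-membered ring of `O=[S:4]1(=O)[CH2:8][C:9](F)=[CH:6][C@@H:3]1c1ccccc1`. The step drawn here, read from left to right, is a cheletropic loss of sulfur dioxide from a 3-sulfolene to a diene. Both bonds to S4 break, C8-S4 and C3-S4, and S4 leaves with its two oxygens as `O=S=O`. In the open carbon chain of `[CH2:8]=[C:9](F)/[CH:6]=[CH:3]/c1ccccc1`, C8-C9 rises to a double bond, C6-C3 rises to a double bond, and C9-C6 drops to a single bond. There C8 is a methylene end, and C3 carries the phenyl group trans to C9 across C6-C3, as drawn. A barrier is counted from the reactant at its lowest located minimum; no structure was relaxed in a solvent model: each such model acts on the gas-phase geometries as they are; all barriers rest on electronic energies from B3LYP-D3(BJ)/def2-SVP. In the gas phase this step's barrier is 14.6 kcal/mol; in a conductor-like polarizable continuum model of toluene it is 14.7 kcal/mol, a shift of +0.1 kcal/mol with the change of medium. Taking the 494 counted steps of the class together, the barrier shifts by a median of +0.7 kcal/mol, in eight of ten steps by +0.1 kcal/mol to +1.2 kcal/mol; this step belongs to those counted and lies at the lower edge of that span. Should a further step of the class come up, the barrier in the gas phase plus 0.7 kcal/mol serves as the estimate of the one in the conductor-like model of toluene, in most cases within 0.6 kcal/mol, the span's greatest distance from the median; the margin speaks of the shift alone and leaves open whether the continuum model is right; with 0.6 kcal/mol of margin on 0.7 kcal/mol, eight cases of ten share the sign of the shift, while its size runs from +0.1 kcal/mol to +1.2 kcal/mol. Worked through for this step, 14.6 kcal/mol plus 0.7 kcal/mol equals 15.3 kcal/mol; the barrier computed in the conductor-like model of toluene is 14.7 kcal/mol, so that 0.6 kcal/mol lies between the two, inside the margin; with nothing added the gap would be 0.1 kcal/mol: on this step the rule does worse than leaving the barrier as it is.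

How often such an estimate holds was counted on some computed cases of the class; for further cases it may hold less often.

On the same geometries the more reliable ωB97M-V/def2-TZVP gives this step a gas-phase barrier of 28.0 kcal/mol.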